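Student: What happens, bond by bond, when this sulfine meets this alkyne: `[CH2:7]=[S+:8][O-:2].FC(F)(F)[C:5]#[CH:6]>>FC(F)(F)[C:5]1=[CH:6][CH2:7][S:8][O:2]1`?

Tutor: Let us take it slowly, and begin with the bonds that have to be made. Two bonds form, C7-C6 and O2-C5, and the drawing marks none as broken. Now read the labels on each side with care. On the left, C7 is the methylene carbon of the sulfine, joined by a double bond to S8. S8 carries the positive charge and a single bond to O2, and O2 carries the negative charge. The three atoms C7, S8 and O2 thus form a chain with a carbon at one end and an oxygen at the other. In the alkyne, C5 and C6 are joined by a triple bond; C5 bears the trifluoromethyl group and C6 bears a hydrogen.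

Across the arrow, C7-S8 drops to a single bond. C6-C5 is drawn triple on the left and double on the right. Both formal charges are gone in `FC(F)(F)[C:5]1=[CH:6][CH2:7][S:8][O:2]1`, where S8 stands between C7 and O2. The ring as drawn holds five atoms: C5, C6, C7, S8 and O2. The methylene carbon of the sulfine is now bonded to the alkyne carbon with the hydrogen, and the oxygen to the carbon with the trifluoromethyl group.

As drawn, from left to right, this step is a 1,3-dipolar cycloaddition of a sulfine (a thiocarbonyl oxide) to an alkyne.

Two conventions for what comes next. Energies are given in electronic energy at B3LYP-D3(BJ)/def2-SVP in the gas phase, unless something else is named, and a barrier is counted from the complex of the two partners. Also, bond orders are Wiberg bond orders in the IAO basis and charges are IAO charges.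

The path runs in one stage. What stays open is where the transition state lies on that path, what its height is, and how C7-C6 and O2-C5 look there.

Where does the transition state lie? The transition state lies at 36% of the stretch of the path in which the bonds change. Judged by how far the bond changes have come, the transition state is early.

How long are C7-C6 and O2-C5 at that place, and what are their bond orders? 36% into the stretch of the path in which the bonds change, the electronic energy at B3LYP-D3(BJ)/def2-SVP in the gas phase stands at 14.3 kcal/mol above the complex of the two partners; C7-C6 is 2.21 Å long (bond order 0.35), O2-C5 is 2.19 Å long (0.27).

How high is the barrier that the two partners have to cross? The calculation gives a barrier in electronic energy above the complex of the two partners at B3LYP-D3(BJ)/def2-SVP in the gas phase that comes to 14.3 kcal/mol. Beside that barrier comes a barrier in electronic energy above the complex of the two partners at ωB97M-V/def2-TZVP//B3LYP-D3(BJ)/def2-SVP in the gas phase that comes to 21.8 kcal/mol.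

Now follow the path onward and keep your eye on C7-C6 and O2-C5. 96% into the stretch of the path in which the bonds change, the electronic energy at B3LYP-D3(BJ)/def2-SVP in the gas phase stands at 47.0 kcal/mol below the complex of the two partners; C7-C6 is 1.56 Å long (bond order 0.99), O2-C5 is 1.48 Å long (0.97).

The point at 96% of that stretch is not the path's end: its energy stands 18.7 kcal/mol above the minimum at the product end of the path. The calculation finds a reaction energy of -65.7 kcal/mol in electronic energy between the minima at the two ends of the path at B3LYP-D3(BJ)/def2-SVP in the gas phase. The def2-SVP basis is too small for the bonds of oxidised sulfur. With the geometries unchanged, a better level, ωB97M-V/def2-TZVP, gives this step a reaction energy of -54.5 kcal/mol.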